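Start with what sits on the reacting atoms. In `C=C[N:7]=[N+:4]=[N-:9]` a vinyl group is bonded to N7, N4 stands in the middle of the nitrogen chain, and N9 is the bare end. In `FC(F)[C:6]#[CH:3]` the triple bond runs between C6 and C3; C6 carries the difluoromethyl group and C3 carries a hydrogen. Each partner has one end with a group on it and one end without.

These two partners can meet in two ways, and each way closes a ring of five atoms. One way is substituted carbon at substituted nitrogen: `C=C[N:7]=[N+:4]=[N-:9].FC(F)[C:6]#[CH:3]>>C=C[n:7]1[n:4][n:9][cH:3][c:6]1C(F)F`. Here the new bonds are N7-C6 and N9-C3, and the product is `C=C[n:7]1[n:4][n:9][cH:3][c:6]1C(F)F`. That product has N7, with its vinyl group, and C6, with its difluoromethyl group, as direct neighbours in the ring. The other way is substituted carbon at terminal nitrogen: `C=C[N:7]=[N+:4]=[N-:9].FC(F)[C:6]#[CH:3]>>C=C[n:7]1[n:4][n:9][c:6](C(F)F)[cH:3]1`. Its new bonds are N7-C3 and N9-C6, and its product is `C=C[n:7]1[cH:3][c:6](C(F)F)[n:9][n:4]1`. That product has C3, with its hydrogen, standing between N7 and C6. In both rings N4 stays between N7 and N9. Anyone making one of these rings asks how the two closures compare.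

Working from the drawings alone, the forecaster reasoned that the vinyl group would feed electron density into N7 (probably a mistake, since in a vinyl azide that nitrogen's lone pair donates into the vinyl group) and that N9 would be the better acceptor site. It thought that the difluoromethyl group would make C3 the most accepting position on the alkyne and would leave C6 the richer end. The forecaster argued that N7 should donate into C3 while N9 should close onto C6. It reasoned that the rival pairing would bring together the less complementary ends and would also place the difluoromethyl group right beside the vinyl group. The forecaster expected that the path forming N7-C3 and N9-C6 would have the lower barrier.

From here on, unless the sentence names something else, read every energy as electronic energy at ωB97M-V/def2-TZVP on geometries from B3LYP-D3(BJ)/def2-SVP in the gas phase and every barrier as measured from the separated molecules. The blind forecast that the substituted carbon at terminal nitrogen path would have the lower barrier does not hold: the barrier in electronic energy above the separated molecules at ωB97M-V/def2-TZVP//B3LYP-D3(BJ)/def2-SVP in the gas phase on the substituted carbon at substituted nitrogen path, 17.7 kcal/mol, and that on the substituted carbon at terminal nitrogen path, 18.5 kcal/mol, are about the same.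

Now walk each path to its transition state and look at the two new bonds there. On the path that joins N7 to C6, N7-C6 at the transition state of the substituted carbon at substituted nitrogen path, 2.20 Å, is longer than N9-C3, 2.13 Å. Turning to the path that joins N7 to C3, N7-C3 at the transition state of the substituted carbon at terminal nitrogen path, 2.19 Å, and N9-C6, 2.18 Å, are about the same.

Distance is one yardstick for a new bond and bond order is another; by bond order is meant the Wiberg bond order in the IAO basis, at B3LYP-D3(BJ)/def2-SVP. Read that way, at the transition state of the substituted carbon at substituted nitrogen path, N9-C3 and N7-C6 are about equally far along. For the rival closure, at the transition state of the substituted carbon at terminal nitrogen path, N7-C3 and N9-C6 are about equally far along. As for the place of the saddle point along the way, the transition state is early in both paths. Set side by side, the two paths are about the same in the mean share of their change in bond order that the two forming bonds have made and the synchronicity, all at the transition state.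

Back to the barriers, and to the size of the gap between them. The barrier in electronic energy above the separated molecules at ωB97M-V/def2-TZVP//B3LYP-D3(BJ)/def2-SVP in the gas phase of the substituted carbon at terminal nitrogen path and that of the substituted carbon at substituted nitrogen path lie 0.8 kcal/mol apart, which counts as about the same. As for which of the two rings, the substituted carbon at substituted nitrogen path and the substituted carbon at terminal nitrogen path lie too close to name a winner.

The calculation also compares the two rings once they are closed: the reaction energy in electronic energy between the separate, relaxed molecules of the two sides at ωB97M-V/def2-TZVP//B3LYP-D3(BJ)/def2-SVP in the gas phase on the substituted carbon at terminal nitrogen path, -76.7 kcal/mol, is lower than that on the substituted carbon at substituted nitrogen path, -74.6 kcal/mol. One last pair of barriers stands beside the first pair: the barrier in electronic energy above the separated molecules at B3LYP-D3(BJ)/def2-SVP in the gas phase on the substituted carbon at substituted nitrogen path, 11.1 kcal/mol, is lower than that on the substituted carbon at terminal nitrogen path, 12.6 kcal/mol.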